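`c1cncc([C:1]([CH:3]=[C:2]=[O:8])=[O:10])c1.[CH:5]#[CH:9]`

I start with what sits where. C1 carries the pyridine ring and the carbonyl oxygen O10. Next to C1 stands C3, a carbon with one hydrogen. C3 is bonded to C2, the ketene carbon, and C2 holds O8. The other molecule is acetylene: C5 and C9, each with one hydrogen.

I write the reaction down: `c1cncc([C:1]([CH:3]=[C:2]=[O:8])=[O:10])c1.[CH:5]#[CH:9]>>c1cncc(-[c:1]2[cH:3][c:2](=[O:8])[cH:9][cH:5][o:10]2)c1`.

As drawn, from left to right, this step is a [4+2] cycloaddition of an alpha-oxoketene with an alkyne to a 4H-pyran-4-one.

Two bonds must form, O10-C5 and C2-C9. O10 becomes the ring oxygen. O8 stays on C2 as the carbonyl oxygen. The pyridine ring stays on C1. The product holds a new six-membered ring.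

How hard should this be? The forecaster reasoned that C2 would be highly electrophilic. The forecaster thought that O10 could attack with little geometric distortion. Acetylene should be a poor partner, with no polarizing substituent and a strong pi bond. Its linear geometry would have to bend at both C5 and C9. The forecaster judged that the ring closure should still be accessible.

And the energy of the whole step? The forecaster expected a strongly exothermic reaction, with two pi bonds traded for two sigma bonds. The conjugated product ring should add further stabilization.

Now I need numbers, and I fix the convention. The level is ωB97M-V/def2-TZVP//B3LYP-D3(BJ)/def2-SVP in the gas phase and the energies are given in electronic energy, unless something else is named; a barrier is counted from the separated molecules.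

I take the saddle point now. The calculation gives a 22.7 kcal/mol barrier in electronic energy above the separated molecules at ωB97M-V/def2-TZVP//B3LYP-D3(BJ)/def2-SVP in the gas phase.

The blind forecast of 25.0 kcal/mol for the barrier in electronic energy above the separated molecules at ωB97M-V/def2-TZVP//B3LYP-D3(BJ)/def2-SVP in the gas phase came out 2.3 kcal/mol too high.

I keep the geometries and change the level. The barrier in electronic energy above the separated molecules in the gas phase, always with the saddle point and the minima on both sides as optimised at B3LYP-D3(BJ)/def2-SVP, comes to 14.7 kcal/mol at B3LYP-D3(BJ)/def2-SVP, 12.7 kcal/mol at B3LYP-D3(BJ)/6-31G(d), 19.5 kcal/mol at M06-2X/6-31G(d), 23.2 kcal/mol at ωB97X-D/def2-TZVP and 22.7 kcal/mol at ωB97M-V/def2-TZVP.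

I want each shift against the geometry's own level, so I go through three of them in turn.

In electronic energy in the gas phase, the change from B3LYP-D3(BJ)/def2-SVP to B3LYP-D3(BJ)/6-31G(d)//B3LYP-D3(BJ)/def2-SVP lowers the barrier, counted from the separated molecules, by 2.0 kcal/mol.

Next, in electronic energy in the gas phase, the change from B3LYP-D3(BJ)/def2-SVP to M06-2X/6-31G(d)//B3LYP-D3(BJ)/def2-SVP raises the barrier, counted from the separated molecules, by 4.8 kcal/mol.

Then, in electronic energy in the gas phase, the change from B3LYP-D3(BJ)/def2-SVP to ωB97X-D/def2-TZVP//B3LYP-D3(BJ)/def2-SVP raises the barrier, counted from the separated molecules, by 8.5 kcal/mol.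

That settles the barrier for me. I move on to where the step leads.

The path ends with a reaction energy of -53.2 kcal/mol in electronic energy between the minima at the two ends of the path at ωB97M-V/def2-TZVP//B3LYP-D3(BJ)/def2-SVP in the gas phase.

I also note a reaction energy of -58.6 kcal/mol in electronic energy between the minima at the two ends of the path at B3LYP-D3(BJ)/def2-SVP in the gas phase.

The separate molecules show a reaction energy of -56.4 kcal/mol in electronic energy between the separate, relaxed molecules of the two sides at ωB97M-V/def2-TZVP//B3LYP-D3(BJ)/def2-SVP in the gas phase.

The blind forecast of -55.0 kcal/mol for the reaction energy in electronic energy between the separate, relaxed molecules of the two sides at ωB97M-V/def2-TZVP//B3LYP-D3(BJ)/def2-SVP in the gas phase came out 1.4 kcal/mol too high, which counts as a hit.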